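I start with what is drawn. The reaction is `Clc1ccc(/[CH:8]=[S+:9]/[O-:3])cc1.FC(F)(F)[C:5]#[CH:7]>>FC(F)(F)[C:5]1=[CH:7][C@H:8](c2ccc(Cl)cc2)[S:9][O:3]1`. In `Clc1ccc(/[CH:8]=[S+:9]/[O-:3])cc1` the aryl ring sits on C8, S9 is joined to C8, and O3 is joined to S9. In `FC(F)(F)[C:5]#[CH:7]` the trifluoromethyl group sits on C5, and C7 carries a hydrogen. The other member swaps that partner for `Br[C:5]#[CH:7]`, with bromine on C5 and the same hydrogen on C7. I fix the bonds. C8-C7 forms. O3-C5 forms. C5 and C7 stay joined, and C8, S9 and O3 stay in one chain, so a ring of five atoms closes. That places the one change directly on an atom that gains a bond. The chlorine on the aryl ring is the same in both members, and I set it aside.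

Now I ask what one would expect from these structures alone. The forecaster reasoned that the dipole would give electrons to the empty pi orbital of the alkyne. It reasoned that the trifluoromethyl group would lower that orbital strongly by induction. The forecaster expected bromine to withdraw more weakly by induction. It thought that the lone pairs of bromine would push back partly into the pi system. The forecaster expected the trifluoromethyl member to have the lower barrier and guessed a size for the gap.

What follows is electronic energy at ωB97M-V/def2-TZVP on geometries from B3LYP-D3(BJ)/def2-SVP in the gas phase wherever nothing else is named, with each barrier counted from the separated molecules. On direction, the blind forecast that the trifluoromethyl member would have the lower barrier holds: the barrier in electronic energy above the separated molecules at ωB97M-V/def2-TZVP//B3LYP-D3(BJ)/def2-SVP in the gas phase for the trifluoromethyl member, 17.0 kcal/mol, is lower than that for the bromo member, 19.3 kcal/mol. The blind forecast of 3.0 kcal/mol for the gap by which the trifluoromethyl member would lie below the other, both barriers taken in electronic energy above the separated molecules at ωB97M-V/def2-TZVP//B3LYP-D3(BJ)/def2-SVP in the gas phase, came out 0.7 kcal/mol too large, which counts as a hit. I commit to the difference: the barrier in electronic energy above the separated molecules at ωB97M-V/def2-TZVP//B3LYP-D3(BJ)/def2-SVP in the gas phase of the bromo member lies 2.3 kcal/mol above that of the trifluoromethyl member. A second pair of barriers belongs beside it: the barrier in electronic energy above the separated molecules at B3LYP-D3(BJ)/def2-SVP in the gas phase for the bromo member, 10.8 kcal/mol, is higher than that for the trifluoromethyl member, 8.3 kcal/mol.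

Now I look inside each transition state. By bond order is meant the Wiberg bond order in the IAO basis, by charge the IAO charge, at B3LYP-D3(BJ)/def2-SVP. I begin at C5, the atom that carries the change. The charge on C5 at the transition state of the trifluoromethyl member, -0.02 e, is more positive than that at the transition state of the bromo member, -0.10 e. Next comes O3, the atom that bonds to C5. The charge on O3 at the transition state of the trifluoromethyl member, -0.67 e, is more positive than that at the transition state of the bromo member, -0.70 e. How evenly do the two forming bonds change in each member? The synchronicity at the transition state of the bromo member, 0.85, is smaller than that at the transition state of the trifluoromethyl member, 0.94. Where on the path does each saddle point stand? The transition state is early in both members, and the two members are about the same in the mean share of their change in bond order that the two forming bonds have made and the charge on C8, all at the transition state. Where does the step end? The reaction energy in electronic energy between the separate, relaxed molecules of the two sides at ωB97M-V/def2-TZVP//B3LYP-D3(BJ)/def2-SVP in the gas phase for the trifluoromethyl member, -56.2 kcal/mol, and that for the bromo member, -56.7 kcal/mol, are about the same. One reacting atom remains: C7, the carbon with the hydrogen. The charge on C7 at the transition state of the bromo member, -0.25 e, is more negative than that at the transition state of the trifluoromethyl member, -0.21 e. Does the charge on C7 go along with the barrier in this pair? In this pair the lower barrier in electronic energy above the separated molecules at ωB97M-V/def2-TZVP//B3LYP-D3(BJ)/def2-SVP in the gas phase goes with the less negative charge on C7 at the transition state.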